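Nothing is taken on trust here; each claim waits for its number. At the reactant end of the path stands `C=[N:8][CH2:4][O:7][CH:1]=O`, with every bond still as drawn. N8 is bonded to the methylene carbon C4, C4 is bonded to O7, and O7 is bonded to the formyl carbon C1. N8 and C1 share no bond. The products are `[O:7]=[CH2:4]` and `C=[N:8][CH:1]=O`. Reading one side against the other gives the list of changes. C1-N8 forms. C1-O7 breaks. C4-N8 breaks. C4-O7 rises to a double bond. The four atoms N8, C4, O7 and C1 make up a ring of four atoms at the transition state, and every changing bond is an edge of that ring.

What has to be known? Where on the path does the transition state lie? How high is it? Do the bonds at N8 change in one motion or one after the other? And what is left of the old bonds at the end of the stretch?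

Two conventions have to be fixed so that the numbers mean something. For the energies: unless something else is named, an energy here is an electronic energy at B3LYP-D3(BJ)/def2-SVP in the gas phase, and a barrier is counted from the minimum at the reactant end of the path. For the bonds: by bond order is meant the Wiberg bond order in the IAO basis.

The place of the saddle point comes up for inspection now, and the calculation gives that the transition state comes at 49% of the stretch of the path in which the bonds change. A point of the path lies right beside it, and the thing to look at there is the ring itself, with its bond from C1 to nitrogen, its bond from C1 to oxygen, and the bond that holds C4 to N8. According to the calculation, 50% into the stretch of the path in which the bonds change, the electronic energy at B3LYP-D3(BJ)/def2-SVP in the gas phase stands at 42.1 kcal/mol above the minimum at the reactant end of the path; C1-N8 is 1.56 Å long (bond order 0.77), C1-O7 is 1.94 Å long (0.35), C4-N8 is 1.52 Å long (0.85).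

How high is the climb, then? The calculation gives a 42.1 kcal/mol barrier in electronic energy above the minimum at the reactant end of the path at B3LYP-D3(BJ)/def2-SVP in the gas phase. A sceptic asks at once what a second functional with a second basis makes of the same geometry, and the calculation there yields a 43.5 kcal/mol barrier in electronic energy above the minimum at the reactant end of the path at ωB97M-V/def2-TZVP//B3LYP-D3(BJ)/def2-SVP in the gas phase.

Now the question of sequence at N8, which takes up one carbon and gives up another. On this the calculation is explicit: along the path C1-N8 changes before C4-N8. Where exactly does the bond to the methylene carbon pass its midpoint? By the calculation, C4-N8 is half changed at 71% of the stretch of the path in which the bonds change.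

What remains to be checked is the far end of the stretch. The things to look at there are the distance from C4 to N8, the distance from C1 to O7, and the energy of the two fragments lying side by side. The calculation shows that 100% into the stretch of the path in which the bonds change, the electronic energy at B3LYP-D3(BJ)/def2-SVP in the gas phase stands at 24.5 kcal/mol above the minimum at the reactant end of the path; C1-N8 is 1.45 Å long (bond order 0.99), C1-O7 is 2.69 Å long (0.01), C4-N8 is 2.40 Å long (0.09).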